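`C[c:7]1[nH][c:6](N)[n:3][n:8]1`

Let me take this pair slowly. What stays the same comes before anything else. Both reactants are five-membered rings holding three nitrogens and two carbons, C6 and C7. The two carbons are bridged by a ring nitrogen that carries a hydrogen. On the other side they are joined through N3 and N8, which are bonded to each other. C6 bears an amino group in both. The methyl member reacts as `C[c:7]1[nH][c:6](N)[n:3][n:8]1>>C[C:7]12N[C:6]1(N)[N:3]=[N:8]2` and the amino member as `N[c:6]1[nH][c:7](N)[n:8][n:3]1>>N[C:6]12N[C:7]1(N)[N:8]=[N:3]2`.

I read off what must happen. C6-C7 forms across the ring. That new bond closes a three-membered ring with the bridging nitrogen, and a four-membered ring with N3 and N8. In the drawn products the two nitrogens N3 and N8 are joined by a double bond, and each ring carbon has four single bonds. One ring turns into two fused small rings. I commit to that reading and move on.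

Now the one change. It is the group on C7: a methyl group in `C[c:7]1[n:8][n:3][c:6](N)[nH]1`, an amino group in `N[c:6]1[n:3][n:8][c:7](N)[nH]1`. C7 is one end of the new bond. The change therefore sits directly on an atom that gains a bond.

My questions are these. How high is the climb for such a ring contraction? What does the swap on C7 do to it? Which features of the transition state respond to the swap?

I need an energy convention now: what follows is electronic energy at ωB97M-V/def2-TZVP on geometries from B3LYP-D3(BJ)/def2-SVP in the gas phase wherever nothing else is named, with each barrier counted from the minimum at the reactant end of the path. For the two climbs side by side, the barrier in electronic energy above the minimum at the reactant end of the path at ωB97M-V/def2-TZVP//B3LYP-D3(BJ)/def2-SVP in the gas phase for the methyl member, 104.3 kcal/mol, and that for the amino member, 103.3 kcal/mol, are about the same. As for the difference itself, the calculation finds that the barrier in electronic energy above the minimum at the reactant end of the path at ωB97M-V/def2-TZVP//B3LYP-D3(BJ)/def2-SVP in the gas phase of the amino member and that of the methyl member lie 1.0 kcal/mol apart, which counts as about the same.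

Next I look at the saddle points. A word on definitions: the charges are IAO charges and the bond orders are of Wiberg's kind, in the IAO basis, at B3LYP-D3(BJ)/def2-SVP. The group stands on C7. The bond to ask about is C6-C7, and with it the other carbon. The calculation finds that the two members are about the same in the C6-C7 distance and the charge on C6, all at the transition state. Then C7 itself, the atom that carries the varied group. Here the charge on C7 at the transition state of the methyl member, -0.01 e, is more negative than that at the transition state of the amino member, 0.04 e. Where along the path does the saddle point lie? By the calculation, the transition state is central in both members.

Where does the step end? For the products, the reaction energy in electronic energy between the minima at the two ends of the path at ωB97M-V/def2-TZVP//B3LYP-D3(BJ)/def2-SVP in the gas phase for the methyl member, 87.3 kcal/mol, and that for the amino member, 86.7 kcal/mol, are about the same.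

One check remains, the climb at the level of the geometries. The calculation gives a barrier of 107.6 kcal/mol in electronic energy above the minimum at the reactant end of the path at B3LYP-D3(BJ)/def2-SVP in the gas phase for the methyl member. It gives a barrier of 106.7 kcal/mol in electronic energy above the minimum at the reactant end of the path at B3LYP-D3(BJ)/def2-SVP in the gas phase for the amino member.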